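The question is what barrier and what transition state belong to the step `C/[C:6](O[CH2:3][C:4](N)=O)=[N:8]/O>>C[C@@:6]1([N:8](O)[C:4](N)=O)O[CH2:3]1`.

The forecaster thought everything about this step would be costly. The drawn structures show what has to change. C3 is the methylene carbon, C4 is the amide carbon, and C6 carries the methyl group and is double-bonded to N8, which bears the hydroxyl group. C3-C4 breaks and C3-C6 forms. The oxygen bound to both C3 and C6 stays in place, so C3, C6 and that oxygen close a three-membered ring. C4-N8 forms as well, and C6-N8 drops to a single bond. In the product, N8 carries its hydroxyl group and the amide carbon C4.

The forecaster reasoned that a strong carbon-carbon single bond would have to be weakened substantially before C3 could migrate. It reasoned that the new bond to C6 would close a costly small ring, and it expected the loss of the carbon-nitrogen double bond to add to the bill. The forecaster judged that the amide group on C4 and the methyl group on C6 would help a little, but that these effects would weigh little against so large a reorganization. It concluded that the step would be strongly uphill, and that all these costs would appear in the barrier. Both forming bonds, C3-C6 and C4-N8, should then be fairly short at the saddle point, and the old carbon-carbon bond should be largely gone. The transition state should therefore be late.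

Now the calculation. For the energies, barriers are counted from the minimum at the reactant end of the path; unless something else is named they are given in electronic energy, in the gas phase, at B3LYP-D3(BJ)/def2-SVP. The two ends of the path differ by a reaction energy of 12.4 kcal/mol in electronic energy between the minima at the two ends of the path at B3LYP-D3(BJ)/def2-SVP in the gas phase. The step requires a barrier in electronic energy above the minimum at the reactant end of the path at B3LYP-D3(BJ)/def2-SVP in the gas phase that comes to 97.0 kcal/mol. The blind forecast of 58.0 kcal/mol for the barrier in electronic energy above the minimum at the reactant end of the path at B3LYP-D3(BJ)/def2-SVP in the gas phase came out 39.0 kcal/mol too low.

The ring bond comes next, and the optimised saddle point has a C3-C6 distance of 1.79 Å at the transition state. The forecast of 2.05 Å for C3-C6 came out 0.26 Å too long. The finished ring has a C3-C6 distance of 1.47 Å at the product end of the path.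

The bond from the nitrogen to the amide carbon is a separate item, with a C4-N8 distance of 2.05 Å at the transition state. The forecast of 1.95 Å for C4-N8 came out 0.10 Å too short, which counts as a hit. The product has a C4-N8 distance of 1.40 Å at the product end of the path.

The breaking bond runs from a C3-C4 distance of 1.53 Å at the reactant end of the path to a C3-C4 distance of 2.23 Å at the transition state.

Bond orders and charges describe the same point, and charges are IAO charges and bond orders are Wiberg bond orders in the IAO basis. The saddle point has a C3-C6 bond order of 0.40 at the transition state and a C4-N8 bond order of 0.30, beside a C3-C4 bond order of 0.26. Between C6 and N8 stands a C6-N8 bond order of 1.22. On the migrating carbon, the path goes from a charge of -0.09 e on C3 at the reactant end of the path to a charge of -0.23 e on C3 at the transition state. N8 has a charge of -0.12 e on N8 at the reactant end of the path and then a charge of -0.25 e on N8 at the transition state.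

Now the progress of each bond. C3-C6 stands at 41% of its change in bond order, and C4-N8 stands at 28% of its change in bond order. C3-C4 stands at 72% of its change in bond order. The three forming and breaking bonds have made 47% of their change in bond order on average. The path runs in one stage. The blind forecast that the transition state would be late does not hold: the saddle point is central.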